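Let's begin with what sits on the reacting atoms, as drawn on the board: `C/[N+:8]([O-:3])=[CH:6]/c1ccc(F)cc1.c1coc([C:2]#[CH:5])c1>>C[N:8]1[O:3][C:2](c2ccco2)=[CH:5][C@H:6]1c1ccc(F)cc1`. On the left, C6 carries the fluorophenyl ring and a hydrogen, and it is double-bonded to N8. N8 carries a methyl group and the positive charge, and O3, attached to N8, carries the negative charge. On the alkyne, C2 bears the furyl ring and C5 bears a hydrogen. On the right we see C6-C5 and O3-C2 as new bonds. C6-N8 drops to a single bond, and C5-C2 is drawn double. The product ring holds five atoms: N8, O3, C2, C5 and C6.

As drawn, from left to right, this step is a 1,3-dipolar cycloaddition of a nitrone to an alkyne.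

What should we have expected from these structures? The forecaster reasoned that the nitrone was a good dipole. It thought that conjugation with the furan ring activated the alkyne. The cost of the climb would lie mainly in the lost conjugation between the nitrone and the fluorophenyl ring and in bending the alkyne. For the overall energy, the forecaster reasoned that two weak pi interactions would be traded for two new sigma bonds. It expected the new ring alkene to gain from conjugation with the furan and from the adjacent ring oxygen. The lost conjugation of the fluorophenyl ring should count against that.

Before any number goes up, we fix the convention: unless the sentence names something else, read every energy as electronic energy at ωB97M-V/def2-TZVP on geometries from B3LYP-D3(BJ)/def2-SVP in the gas phase and every barrier as measured from the separated molecules. How high is the climb? The calculation gives a 15.3 kcal/mol barrier in electronic energy above the separated molecules at ωB97M-V/def2-TZVP//B3LYP-D3(BJ)/def2-SVP in the gas phase. The blind forecast of 16.0 kcal/mol for the barrier in electronic energy above the separated molecules at ωB97M-V/def2-TZVP//B3LYP-D3(BJ)/def2-SVP in the gas phase was 0.7 kcal/mol too high, which counts as a hit.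

Now, where does the count start? The two partners can also begin from the complex they form, and from there we read a 23.5 kcal/mol barrier in electronic energy above the complex of the two partners at ωB97M-V/def2-TZVP//B3LYP-D3(BJ)/def2-SVP in the gas phase. We put the same question to the method that made the geometries. Counted from the complex of the two partners the barrier in electronic energy at B3LYP-D3(BJ)/def2-SVP in the gas phase is 10.3 kcal/mol higher than counted from the separated molecules. The depth of the complex is no sharp number here: in a double-zeta basis close partners borrow each other's basis functions, and that lowers both the complex and the transition state by a few kcal/mol against the separated molecules.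

Next we keep the structures and change the method. Across the methods, one set of structures, the saddle point and the minima on both sides as optimised at B3LYP-D3(BJ)/def2-SVP, gives a barrier in electronic energy above the separated molecules in the gas phase of 11.0 kcal/mol at B3LYP-D3(BJ)/def2-SVP, 15.6 kcal/mol at M06-2X/6-311+G(d,p), 16.4 kcal/mol at ωB97X-D/6-311+G(d,p), 13.3 kcal/mol at ωB97X-D/def2-SVP and 15.3 kcal/mol at ωB97M-V/def2-TZVP. We take the shifts one by one. Set against B3LYP-D3(BJ)/def2-SVP, M06-2X/6-311+G(d,p)//B3LYP-D3(BJ)/def2-SVP raises the barrier, counted from the separated molecules, by 4.6 kcal/mol; both barriers are in electronic energy in the gas phase. Next, set against B3LYP-D3(BJ)/def2-SVP, ωB97X-D/6-311+G(d,p)//B3LYP-D3(BJ)/def2-SVP raises the barrier, counted from the separated molecules, by 5.4 kcal/mol; both barriers are in electronic energy in the gas phase. And set against B3LYP-D3(BJ)/def2-SVP, ωB97X-D/def2-SVP//B3LYP-D3(BJ)/def2-SVP raises the barrier, counted from the separated molecules, by 2.3 kcal/mol; both barriers are in electronic energy in the gas phase.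

Where does the step lead? The path ends with a reaction energy of -38.3 kcal/mol in electronic energy between the minima at the two ends of the path at ωB97M-V/def2-TZVP//B3LYP-D3(BJ)/def2-SVP in the gas phase. The geometry's own method has a reaction energy of -32.2 kcal/mol in electronic energy between the minima at the two ends of the path at B3LYP-D3(BJ)/def2-SVP in the gas phase. The separate molecules give a reaction energy of -48.2 kcal/mol in electronic energy between the separate, relaxed molecules of the two sides at ωB97M-V/def2-TZVP//B3LYP-D3(BJ)/def2-SVP in the gas phase. Last, the reaction energy: the blind forecast of -42.0 kcal/mol for the reaction energy in electronic energy between the separate, relaxed molecules of the two sides at ωB97M-V/def2-TZVP//B3LYP-D3(BJ)/def2-SVP in the gas phase was 6.2 kcal/mol too high.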